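The forecaster could see the structures, the bonds that change, the level, the medium and what was asked, but it saw no number of the calculation. The reaction before it was `C1CC1[N+:9](=[CH2:4])[O-:2].CN(C)C(=O)[C:8]#[CH:1]>>CN(C)C(=O)[C:8]1=[CH:1][O:2][N:9](C2CC2)[CH2:4]1`.

As drawn, from left to right, this step is a 1,3-dipolar cycloaddition of a nitrone to an alkyne.

Partner A is `[CH2:4]=[N+:9]([O-:2])C1CC1`, which bears O2, C4 and N9, and partner B is `[CH:1]#[C:8]C(=O)N(C)C`, which bears C1 and C8. In partner A, N9 carries the cyclopropyl group, a double bond to the methylene end C4, and O2 with its negative formal charge. In partner B, a triple bond joins C1, which bears the hydrogen, to C8, which bears the dimethylamide group. Two bonds form, C4-C8 and O2-C1. The product has a five-membered ring of C8, C1, O2, N9 and C4, with a double bond between C8 and C1.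

How high should the barrier be, seen from these drawings alone? The forecaster reasoned that the amide was a weaker activating group than an ester or a ketone. It judged that the cyclopropyl group added little electronic perturbation. The alkyne would have to bend and the nitrone would have to pyramidalize at carbon, both at a cost in energy. From these costs the forecaster inferred a value for the barrier above the complex of the two partners.

What should the two forming bonds look like at the transition state? The forecaster reasoned that the amide group polarized the alkyne. It reasoned that C4-C8 should be the shorter forming bond since C8 would best stabilize developing negative character on the carbonyl side, but this runs the usual rule backwards, as such character builds on C8 when the bond to C1 leads. On that mistaken reasoning, O2-C1 would be the longer of the two, and the forecaster guessed a length for each.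

How far along should the transition state be? The forecaster expected both bonds to stay longer than their final values. It expected the alkyne to be only modestly distorted, so it concluded that the transition state would be early.

Now to the calculation, and to the climb itself. Along the path the bonds change in one stage, and the saddle point has a single imaginary frequency of 399i cm-1. Unless the sentence names something else, read every energy as enthalpy at M06-2X/def2-TZVP on geometries from B3LYP-D3(BJ)/def2-SVP in the gas phase and every barrier as measured from the complex of the two partners. Level after level on the same structures (the saddle point and the minima on both sides, from B3LYP-D3(BJ)/def2-SVP), the barrier in enthalpy above the complex of the two partners in the gas phase reads 11.6 kcal/mol at B3LYP-D3(BJ)/def2-SVP, 13.3 kcal/mol at B3LYP/6-31G(d), 14.2 kcal/mol at B3LYP-D3(BJ)/def2-TZVP, 16.2 kcal/mol at ωB97X-D/def2-TZVP and 15.5 kcal/mol at M06-2X/def2-TZVP. The blind forecast of 14.0 kcal/mol for the barrier in enthalpy above the complex of the two partners at M06-2X/def2-TZVP//B3LYP-D3(BJ)/def2-SVP in the gas phase proved 1.5 kcal/mol too low, which counts as a hit. Over the whole step, the calculation arrives at a -41.2 kcal/mol reaction energy between the minima at the two ends of the path, in enthalpy at M06-2X/def2-TZVP//B3LYP-D3(BJ)/def2-SVP in the gas phase.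

What does it cost the two molecules to take on the shape of the saddle point? The electronic distortion energy of partner A at B3LYP-D3(BJ)/def2-SVP in the gas phase, 16.5 kcal/mol, is larger than that of partner B, 9.6 kcal/mol. Once distorted, the two partners meet with an electronic interaction energy of -21.0 kcal/mol between the two distorted partners at the transition state at B3LYP-D3(BJ)/def2-SVP in the gas phase.

How long are the two forming bonds at the saddle point? The optimised structure has a C4-C8 distance of 2.27 Å at the transition state. The forecast of 2.22 Å for C4-C8 proved 0.05 Å too short, which counts as a hit. The oxygen end of the ring comes next, with an O2-C1 distance of 1.98 Å. The forecast of 2.35 Å for O2-C1 proved 0.37 Å too long. The path ends with a C4-C8 distance of 1.51 Å at the product end of the path and an O2-C1 distance of 1.35 Å.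

What remains is how the saddle point shares out its charge, and how far it stands along the path. By bond order is meant the Wiberg bond order in the IAO basis, by charge the IAO charge, at B3LYP-D3(BJ)/def2-SVP. Does charge pass between the partners? Partner A has given up 0.10 e of charge at the transition state, and partner B has taken up 0.10 e of charge at the transition state.

The forming bonds come next, and the computed structure has a C4-C8 bond order of 0.29 at the transition state and an O2-C1 bond order of 0.39. Inside the partners, the same structure has a C4-N9 bond order of 1.44, a C8-C1 bond order of 2.42 and an N9-O2 bond order of 1.19. Counted as progress, C4-C8 stands at 29% of its change in bond order, and O2-C1 stands at 34% of its change in bond order. The two forming bonds have made 31% of their change in bond order on average. As for the look of the transition state, the blind forecast that the transition state would be early holds: this is an early transition state.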